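`C[SiH:2](C)[CH2:1]/[CH:7]=[CH:3]/c1ccccc1Cl`

At the reactant end of the path, the silicon atom Si2 sits on the methylene carbon C1 of `C[SiH:2](C)[CH2:1]/[CH:7]=[CH:3]/c1ccccc1Cl`. Si2 also carries two methyl groups and one hydrogen. C1 is joined to C7, and C7 is doubly bonded to C3, which holds a benzene ring with a chlorine on the ring carbon next door. The product as drawn is `C[SiH:2](C)[C@@H:3](c1ccccc1Cl)[CH:7]=[CH2:1]`. There Si2, with its two methyl groups and its hydrogen, sits on C3, and C7 and C1 make up a terminal vinyl group. C3 now has four different substituents, so it is a stereocentre in the drawing. As drawn, from left to right, this step is a 1,3-silyl shift of an allylsilane.

The bookkeeping comes next. Si2-C1 breaks and Si2-C3 forms. In the same step C1-C7 rises to a double bond and C7-C3 drops to a single bond. The methyl groups and the hydrogen stay on Si2, and the ring stays on C3. C7 is free of silicon on both sides of the arrow. The two silicon-carbon bonds are the ones to follow, one at each end of the three-carbon chain. Nothing in the drawing tells me how the silicon gets from C1 to C3, or what the trip costs in energy, and anyone planning to make the vinyl compound from the drawn starting material wants both answers.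

To read the path, one needs the ground rules: unless something else is named, an energy here is an electronic energy at B3LYP-D3(BJ)/def2-SVP in the gas phase, and a barrier is counted from the minimum at the reactant end of the path. As for the bonds, the bond orders are of Wiberg's kind, in the IAO basis.

Now walk along the path and keep an eye on Si2, C1 and C3. 25% into the stretch of the path in which the bonds change, the electronic energy at B3LYP-D3(BJ)/def2-SVP in the gas phase stands at 35.8 kcal/mol above the minimum at the reactant end of the path; Si2-C3 is 2.64 Å long (bond order 0.05), Si2-C1 is 2.11 Å long (0.58).

Where does the transition state lie? The transition state lies at 53% of the stretch of the path in which the bonds change, and judged by how far the bond changes have come, the transition state is central.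

How high does that saddle point stand? The calculation gives a barrier of 46.4 kcal/mol in electronic energy above the minimum at the reactant end of the path at B3LYP-D3(BJ)/def2-SVP in the gas phase. Right beside it comes a barrier of 46.9 kcal/mol in electronic energy above the minimum at the reactant end of the path at ωB97M-V/def2-TZVP//B3LYP-D3(BJ)/def2-SVP in the gas phase. The path has a single stage.

Do Si2-C1 and Si2-C3 change together, or one after the other? Along the path Si2-C3 lags behind Si2-C1. Bond by bond, Si2-C1 is half changed at 34% of the stretch of the path in which the bonds change, and Si2-C3 is half changed at 70% of that stretch.

Which of the two has come further at the transition state? At the transition state, Si2-C1 is further along than Si2-C3.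

Now look once more at Si2, this time with C3 in view. 97% into the stretch of the path in which the bonds change, the electronic energy at B3LYP-D3(BJ)/def2-SVP in the gas phase stands at 26.2 kcal/mol above the minimum at the reactant end of the path; Si2-C3 is 2.01 Å long (bond order 0.71), Si2-C1 is 2.94 Å long (0.03).

The point at 97% of that stretch is not the path's end: its energy stands 21.6 kcal/mol above the minimum at the product end of the path. The step carries a 4.6 kcal/mol reaction energy in electronic energy between the minima at the two ends of the path at B3LYP-D3(BJ)/def2-SVP in the gas phase.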